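`CCOC(=O)[C:5](=[CH2:3])[C:7](C(=O)OC)=[N+:8]=[N-:1]`

An ethyl ester group sits on C5 and a methyl ester group on C7 in the reaction as drawn, `CCOC(=O)[C:5](=[CH2:3])[C:7](C(=O)OC)=[N+:8]=[N-:1]>>CCOC(=O)[C:5]1=[C:7](C(=O)OC)[N:8]=[N:1][CH2:3]1`. The step drawn here, read from left to right, is a 1,5-electrocyclisation of a vinyldiazo compound to a 3H-pyrazole. In the reactant, a chain of five heavy atoms runs from C3 through C5 and C7 to N8 and N1. C3 is a terminal methylene carbon joined by a double bond to C5. C5 is joined by a single bond to C7, the diazo carbon, and C7 is joined by a double bond to N8. N8 bears the formal positive charge and the terminal nitrogen N1 the formal negative charge. The two ends of this chain, C3 and N1, are the atoms that must bond to each other. C3-N1 forms, and this new bond closes the five-membered ring of the product `CCOC(=O)[C:5]1=[C:7](C(=O)OC)[N:8]=[N:1][CH2:3]1`, which carries no formal charges. C3-C5 and C7-N8 drop to single bonds and C5-C7 rises to a double bond. C3 is now a ring methylene between C5 and N1. Counted from the reactant at its lowest located minimum: electronic energies, gas phase, geometries from B3LYP-D3(BJ)/def2-SVP throughout. This step's barrier is 34.9 kcal/mol at M06-2X/def2-TZVP and 30.9 kcal/mol at ωB97M-V/def2-TZVP: it moves by -4.0 kcal/mol. In its class, 65 steps computed alike, the same change comes to -3.4 kcal/mol in the median and to between -3.8 kcal/mol and -3.0 kcal/mol in eight of ten: this step lies under the lower end of that span. What carries over to a next step computed alike is the barrier at M06-2X/def2-TZVP plus the class's median, with an allowance of 0.4 kcal/mol, as an estimate of the barrier at ωB97M-V/def2-TZVP: the sum lay that near in eight of ten or more of the steps counted. Left as it stands, this step's 34.9 kcal/mol at M06-2X/def2-TZVP lies 4.0 kcal/mol from its barrier at ωB97M-V/def2-TZVP; with the median added the sum reads 31.5 kcal/mol and misses by 0.6 kcal/mol: outside the allowance. This step is itself among the 65 steps counted.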